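Here is the step, and you start with what is drawn at its reacting atoms: `O[CH:4]=[CH2:1].C[O:7][CH3:9]>>C[O:7][CH:4](O)[CH2:1][CH3:9]`. Sorted by what happens to the bonds, this step stands with steps that start from two molecules, from a public data set, recomputed alike, in which likewise a carbon-carbon bond forms, a carbon-oxygen bond forms, a carbon-oxygen bond breaks and a carbon-carbon double bond becomes a single bond. Membership goes by the changing bonds and by which of them share an atom, not by what else the molecules bear; the largest member has 10 non-hydrogen atoms. What sits on those atoms? The left side shows two molecules. One is vinyl alcohol: C4 carries a hydroxyl group and one hydrogen and is doubly bonded to C1, a methylene end with two hydrogens. The other is dimethyl ether: O7 carries two methyl groups, and C9 is the carbon of the one that reacts. Which bonds give way? C9-O7 breaks, and the methyl group C9 is lost from O7. C4-C1 drops to a single bond. How do the reacting atoms stand at the saddle point? C1, C4, O7 and C9 form a ring of four atoms there. And what is new in the product? C9-C1 forms, so C1 now bears the methyl carbon C9 and C4 carries an ethyl group. O7-C4 forms, so C4 also bears a methoxy group, and a carbon that held one oxygen on the left now holds two. Both barriers are electronic energies in the gas phase, counted from the separated molecules, on geometries from B3LYP-D3(BJ)/def2-SVP. -4.7 kcal/mol: by so much this step's barrier moves from B3LYP/def2-SVP, 79.9 kcal/mol, to B3LYP-D3(BJ)/def2-SVP, 75.2 kcal/mol. That move has a median of -6.4 kcal/mol in its class (179 steps computed alike) and runs from -8.1 kcal/mol to -5.2 kcal/mol in eight of ten: this step lies over the upper end of that span. A next step of this class computed alike: its barrier at B3LYP/def2-SVP plus the class's median, give or take 1.7 kcal/mol, is what to expect at B3LYP-D3(BJ)/def2-SVP: it held in eight of ten or more of these steps. Two distances for this step: 4.7 kcal/mol between its barriers at B3LYP/def2-SVP and at B3LYP-D3(BJ)/def2-SVP as they stand, 1.7 kcal/mol once the median is added (73.5 kcal/mol): the latter is within the allowance; that allowance is the span's longer side from the median: a step can lie beyond the end nearer the median and within the allowance. This step is itself among the 179 steps counted.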